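Both reactants carry the same chain. In `C=[C:6]=[N:5][C:4](O)=[C:1](C)C` a terminal methylene is joined to C6, C6 is doubly bonded to N5, N5 is singly bonded to C4, and C4 is doubly bonded to C1, which bears two methyl groups. The partner `C=[C:6]=[N:5][C:4](C)=[C:1](C)C` is built alike. The one change sits on C4: a hydroxy group in one member, a methyl group in the other.

Where does C4 stand relative to the new bond? C1-C6 forms and closes a ring of four atoms, C1, C4, N5 and C6. C4 is next to C1 and takes no part in the new bond itself. In the products, `C=[C:6]1[N:5]=[C:4](O)[C:1]1(C)C` and `C=[C:6]1[N:5]=[C:4](C)[C:1]1(C)C`, the varied group stands on a carbon that is doubly bonded to N5.

What would one expect from this? The forecaster reasoned that C1 attacks C6 in a polar closure, and that more electron density at C1 should help. It reasoned that an oxygen lone pair on C4 would push charge onto C1, while a methyl group was expected to do this only weakly. The forecaster argued that the hydroxy group should also stabilise the product side, which would pull the transition state down with it. It concluded that the hydroxy member should have the barrier that lies below, by a moderate margin.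

How high are the barriers? On the convention, barriers are counted from the minimum at the reactant end of the path; unless something else is named they are given in electronic energy, in the gas phase, at ωB97M-V/def2-TZVP//B3LYP-D3(BJ)/def2-SVP. On which member lies below: the blind forecast that the hydroxy member would have the lower barrier holds: the barrier in electronic energy above the minimum at the reactant end of the path at ωB97M-V/def2-TZVP//B3LYP-D3(BJ)/def2-SVP in the gas phase for the hydroxy member, 31.2 kcal/mol, is lower than that for the methyl member, 36.4 kcal/mol. The calculation gives the difference as follows: the barrier in electronic energy above the minimum at the reactant end of the path at ωB97M-V/def2-TZVP//B3LYP-D3(BJ)/def2-SVP in the gas phase of the hydroxy member lies 5.2 kcal/mol below that of the methyl member. On the size of the gap: the blind forecast of 3.0 kcal/mol for the gap by which the hydroxy member would lie below the other, both barriers taken in electronic energy above the minimum at the reactant end of the path at ωB97M-V/def2-TZVP//B3LYP-D3(BJ)/def2-SVP in the gas phase, came out 2.2 kcal/mol too small.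

How does the new bond look at the saddle point? By the calculation, C1-C6 at the transition state of the hydroxy member, 2.15 Å, is longer than that bond at the transition state of the methyl member, 2.11 Å. On bond orders, bond orders are Wiberg bond orders in the IAO basis, at B3LYP-D3(BJ)/def2-SVP. For the new bond, the share of its change in bond order that C1-C6 has made at the transition state of the methyl member, 45%, and that at the transition state of the hydroxy member, 41%, are about the same. On its place along the path, the transition state is central in both members.

Where does the step end? By the calculation, the reaction energy in electronic energy between the minima at the two ends of the path at ωB97M-V/def2-TZVP//B3LYP-D3(BJ)/def2-SVP in the gas phase for the methyl member, -7.2 kcal/mol, is higher than that for the hydroxy member, -12.5 kcal/mol.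

What does the geometry's own level give? The calculation finds a barrier for the hydroxy member of 33.0 kcal/mol in electronic energy above the minimum at the reactant end of the path at B3LYP-D3(BJ)/def2-SVP in the gas phase. For the partner it finds a barrier for the methyl member of 38.0 kcal/mol in electronic energy above the minimum at the reactant end of the path at B3LYP-D3(BJ)/def2-SVP in the gas phase.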